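A: The bonds at stake in `COc1ccccc1[C:8](C)(C)[C:5](=[O:9])[N-:2][Cl:1]>>COc1ccccc1[C:8](C)(C)[N:2]=[C:5]=[O:9].[Cl-:1]`: C8-N2 forms, C8-C5 breaks, N2-Cl1 breaks. C5-N2 rises to a double bond.

B: The step drawn here, read from left to right, is a Hofmann rearrangement of an N-haloamide anion to an isocyanate and a halide ion. What sits on the reacting atoms?

A: C8 carries two methyl groups and an aryl ring with a methoxy group on the ring position next to the point of attachment. C5 is the carbonyl carbon, double-bonded to O9. N2 bears the formal negative charge and Cl1.

B: So C8 and its three substituents move from C5 to N2, and Cl1 departs as chloride. What are the open questions? How stretched are the bonds at the saddle point, and which one has come furthest?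

A: The optimised structure has lengths of 2.25 Å for C8-N2 and 1.85 Å for C8-C5 and 2.36 Å for N2-Cl1 at the transition state. It has a single imaginary frequency of 438i cm-1.

B: Against what starting values?

A: The structure begins with C8-C5 measuring 1.57 Å at the reactant end of the path and N2-Cl1 measuring 1.82 Å, and the path ends with C8-N2 measuring 1.47 Å at the product end of the path.

B: How far has each bond come, then?

A: For this, the charges are IAO charges and the bond orders are of Wiberg's kind, in the IAO basis, at B3LYP-D3(BJ)/ma-def2-SVP (with p functions on hydrogen). C8-N2 stands at 20% of its change in bond order at the transition state. Next, C8-C5 stands at 44% of its change in bond order, while N2-Cl1 stands at 60% of its change in bond order. Along the path C8-N2 lags behind C8-C5, and along the path C8-N2 lags behind N2-Cl1.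

B: Where between the two ends does that put the saddle point?

A: The three forming and breaking bonds have made 41% of their change in bond order on average at the transition state, and this is a central transition state.

B: Is this one event or several?

A: Along the path the bonds change in one stage.

B: How much negative charge has reached the departing chlorine?

A: The calculation places a charge of -0.15 e on Cl1 at the reactant end of the path beside a charge of -0.66 e on Cl1 at the transition state. The atom it departs from shows a charge of -0.55 e on N2 at the reactant end of the path beside a charge of -0.36 e on N2 at the transition state.

B: How high is the barrier?

A: The convention comes in here: unless something else is named, an energy here is an electronic energy at B3LYP-D3(BJ)/def2-TZVP on geometries from B3LYP-D3(BJ)/ma-def2-SVP (with p functions on hydrogen) in a conductor-like polarizable continuum model of water and a barrier is counted from the minimum at the reactant end of the path; the geometries were optimised in that medium too. The climb comes out as a barrier of 14.8 kcal/mol above the minimum at the reactant end of the path, in electronic energy at B3LYP-D3(BJ)/def2-TZVP//B3LYP-D3(BJ)/ma-def2-SVP (with p functions on hydrogen) in a conductor-like polarizable continuum model of water.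

B: And where does the step end?

A: The calculation closes it with a -44.7 kcal/mol reaction energy between the minima at the two ends of the path, in electronic energy at B3LYP-D3(BJ)/def2-TZVP//B3LYP-D3(BJ)/ma-def2-SVP (with p functions on hydrogen) in a conductor-like polarizable continuum model of water. This step's barrier is better taken from ωB97M-V/def2-TZVP, which on the same geometries gives 22.4 kcal/mol.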